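`[C:4]([N:3]([CH3:6])[CH3:5])(=[O:1])[CH2:2]c1c(-c2ccc(C)cc2)nn2ccc(nc12)C` You asked how much energy it takes to turn the amide end of this molecule. Start at the methyl on the benzene ring and walk along the chain. That ring is bonded to a five-membered ring, which is fused to a six-membered ring carrying a methyl of its own. The five-membered ring also holds the methylene C2. From C2 the path reaches the carbonyl carbon C4, which bears O1, and then N3, which holds the methyls C5 and C6. The moving part is C4-N3. The motion is a rotation about the carbon-nitrogen bond of a tertiary amide. At the start C6 stands on the side of O1, and at the end C5 does. C6 and C5 are alike in the drawing, so any gap between the ends comes from the shape of the rest. The source of coordinates and energies is a neural network potential, OrbMol v2.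

The forecaster saw the drawing, the type of step and a note on the start, and no number. It reasoned that the lone pair on N3 spread into the carbonyl and gave C4-N3 partial double-bond character, and that turning the dimethylamino group broke this overlap, leaving lost resonance as most of the barrier. At the saddle point it pictured N3 going pyramidal with its lone pair pointing away from the carbonyl, the bond stretching to almost a single length and C4-O1 tightening a little. It took the two methyls as equivalent in type, which made the motion essentially a swap between ends of matching energy, apart from small conformational differences. It judged that C2 and its bulky ring pressed on the methyl lying away from O1 at the start, and that the easing of this strain on twisting put the barrier a little below that of plain dimethyl acetamide. The gas phase, with no polar surroundings to stabilise the more polar form, pulled the same way, while the ring nitrogen and the tolyl group seemed too far away to do much. It then committed to a single figure for the barrier.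

Now for the calculation. The scale is gas-phase electronic energy, from the first minimum. The path climbs to a saddle point 15.9 kcal/mol above the start. The path began from one initial conformer. The forecast of 16.5 kcal/mol for the barrier ended up 0.6 kcal/mol too high. The end lies at 0.0 kcal/mol against the start, which counts as level.

Now the geometry. C4-N3 stands at 1.44 Å at the saddle point, against 1.36 Å at the start and 1.36 Å at the end. On the axis at the transition state the forecaster gave 1.45 Å, which is 0.01 Å too long. OrbMol v2 aims to copy ωB97M-V/def2-TZVPD. C4-O1 runs from 1.22 Å at the start to 1.20 Å in the transition structure and to 1.22 Å at the end. At the transition state C4-C2 comes to 1.51 Å; it is 1.52 Å at the start and 1.52 Å at the end. At the start the angle sum at N3 is 360°, at the transition state about 330°, at the end 360°. At the start the dihedral angle O1-C4-N3-C5 is about -170°, at the saddle point 63°, at the end about 10°. The torsion O1-C4-N3-C6 goes from about 10° at the start to -59° in the transition structure and to about -170° at the end. At the saddle point both groups on N3 lean toward O1, one on each face of the carbonyl plane. Just one of the two ways over the top was computed.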